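In `C[Si:7]Cl.CC[SiH3:8]>>CC[SiH2:8][Si@@H:7](C)Cl`, Si7 on the left carries a methyl group and a chlorine atom and has no hydrogen at all, while Si8 carries an ethyl group and three hydrogens, one of them H8. On the right, Si7 holds the methyl group, the chlorine atom and the former H8, and it is bonded to Si8, which keeps the ethyl group and its two remaining hydrogens. Reading the labels across the arrow, Si7-Si8 forms, Si7-H8 forms and Si8-H8 breaks. The step drawn here, read from left to right, is an insertion of a silylene into the Si-H bond of a hydrosilane. The silylene in this step bears a chlorine atom on its silicon. The saddle point and the minima on both sides were optimised at B3LYP-D3(BJ)/def2-SVP, and the other two levels are single points on those structures. How high does the saddle point stand above the two separated molecules? How far does that height differ from one level to the next? And how much energy lies between the two sides of the arrow?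

For what comes next, unless the sentence names something else, read every energy as electronic energy at B3LYP-D3(BJ)/def2-SVP in the gas phase and every barrier as measured from the separated molecules. Crossing the saddle point takes a 4.2 kcal/mol barrier in electronic energy above the separated molecules at B3LYP-D3(BJ)/def2-SVP in the gas phase. The first single point, on the same structures, yields a 5.2 kcal/mol barrier in electronic energy above the separated molecules at B3LYP-D3(BJ)/6-31G(d)//B3LYP-D3(BJ)/def2-SVP in the gas phase. The second single point yields a 4.7 kcal/mol barrier in electronic energy above the separated molecules at M06-2X/6-311+G(d,p)//B3LYP-D3(BJ)/def2-SVP in the gas phase.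

Now the two sides of the arrow. For the step from the two reactants to the product, the calculation arrives at a -45.6 kcal/mol reaction energy in electronic energy between the separate, relaxed molecules of the two sides at B3LYP-D3(BJ)/def2-SVP in the gas phase. The first single point supplies a -45.1 kcal/mol reaction energy in electronic energy between the separate, relaxed molecules of the two sides at B3LYP-D3(BJ)/6-31G(d)//B3LYP-D3(BJ)/def2-SVP in the gas phase. The second single point supplies a -43.9 kcal/mol reaction energy in electronic energy between the separate, relaxed molecules of the two sides at M06-2X/6-311+G(d,p)//B3LYP-D3(BJ)/def2-SVP in the gas phase.

Back at the saddle point, the levels can now be set against the level of the geometry, one at a time. Going from B3LYP-D3(BJ)/def2-SVP to B3LYP-D3(BJ)/6-31G(d)//B3LYP-D3(BJ)/def2-SVP, in electronic energy in the gas phase, moves the barrier, counted from the separated molecules, by 1.0 kcal/mol: the two values count as about the same. For the remaining level, going from B3LYP-D3(BJ)/def2-SVP to M06-2X/6-311+G(d,p)//B3LYP-D3(BJ)/def2-SVP, in electronic energy in the gas phase, moves the barrier, counted from the separated molecules, by 0.5 kcal/mol: the two values count as about the same.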